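Start with what the drawing tells you: `COC(=O)[C:3]1=[CH:6]CCCC1=O.FC(F)(F)[C:8](=[O:4])[O:10][OH:9]>>COC(=O)[C@:3]12C(=O)CCC[C@H:6]1[O:9]2.FC(F)(F)[C:8]([OH:4])=[O:10]`. Read the first molecule as a six-membered ring with a ketone in it. C3 and C6 are the two ends of its double bond. C3 carries the ester group and is bonded to the carbon of the ring ketone, while C6 carries one hydrogen and is bonded to a ring methylene. Now the partner: C8 carries the trifluoromethyl group, is double-bonded to O4 and single-bonded to O10. O10 is bonded to O9, and O9 carries H9.

Which bonds must change? C3-O9, C6-O9 and H9-O4 form, while O9-H9 and O9-O10 break. O9 ends up bonded to both C3 and C6, and H9 ends up on O4. As drawn, from left to right, this step is an epoxidation of an alkene by a peracid (the Prilezhaev reaction).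

What would you guess from the structures alone? The forecaster judged the double bond strongly deactivated by the ester group and the ring ketone. The forecaster reasoned that the trifluoromethyl group would make the peroxide oxygen more electrophilic and would lower the barrier. The forecaster expected a barrier above that of a simple alkene with this reagent. The forecaster mistook C6 for the more nucleophilic end of the double bond, though as the carbon β to both carbonyl groups it is the electrophilic end, and argued from that mistaken premise that C6-O9 would change before H9-O4. The forecaster thought that a deactivated alkene would call for an advanced saddle point, and that the transition state would be central. The forecaster concluded that oxygen transfer and proton transfer would run through a single saddle, in one stage.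

Now walk along the path. Unless the sentence names something else, read every energy as electronic energy at B3LYP-D3(BJ)/def2-SVP in the gas phase and every barrier as measured from the complex of the two partners. Bond orders are Wiberg bond orders in the IAO basis and charges are IAO charges.

Keep an eye on C6-O9 and O9-O10 on the calculated path: the point at 27% of the stretch of the path in which the bonds change has an electronic energy at B3LYP-D3(BJ)/def2-SVP in the gas phase of 23.2 kcal/mol above the complex of the two partners, with 2.26 Å for C3-O9 (bond order 0.17), 2.13 Å for C6-O9 (0.21), 1.71 Å for H9-O4 (0.11), 1.00 Å for O9-H9 (0.74), 1.72 Å for O9-O10 (0.65).

Where does the transition state lie? The transition state is reached at 38% of the stretch of the path in which the bonds change.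

How high is it? The calculation gives a barrier that comes to 31.3 kcal/mol above the complex of the two partners, in electronic energy at ωB97M-V/def2-TZVP//B3LYP-D3(BJ)/def2-SVP in the gas phase. The path's own profile has a barrier that comes to 24.3 kcal/mol above the complex of the two partners, in electronic energy at B3LYP-D3(BJ)/def2-SVP in the gas phase. The blind forecast of 21.0 kcal/mol for the barrier in electronic energy above the complex of the two partners at B3LYP-D3(BJ)/def2-SVP in the gas phase turned out 3.3 kcal/mol too low.

For the place of the transition state, the blind forecast that the transition state would be central does not hold: early or late is judged here by the bond orders: on average the several forming and breaking bonds have come 27% of their way at the transition state (early under 40%, late over 60%), which makes it early; the place on the way, in per cent of the stretch, is a second measure.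

Do the bonds change together or one after the other? The blind forecast that C6-O9 would change before H9-O4 along the path holds: along the path C6-O9 changes before H9-O4. In numbers, C6-O9 reaches half of its change at 49% of the stretch of the path in which the bonds change, and H9-O4 reaches half of its change at 86% of that stretch. For the proton, along the path H9-O4 and O9-H9 change together.

The blind forecast that the path would run in one stage holds: the path runs in one stage.

Then check O9-H9 and H9-O4 on the computed path: the point at 74% of the stretch of the path in which the bonds change has an electronic energy at B3LYP-D3(BJ)/def2-SVP in the gas phase of 11.0 kcal/mol above the complex of the two partners, with 1.84 Å for C3-O9 (bond order 0.57), 1.64 Å for C6-O9 (0.72), 1.56 Å for H9-O4 (0.24), 1.08 Å for O9-H9 (0.61), 2.17 Å for O9-O10 (0.13).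

The point at 74% of that stretch is not the path's end: its energy stands 61.0 kcal/mol above the minimum at the product end of the path. The step as a whole has a reaction energy that comes to -50.0 kcal/mol between the minima at the two ends of the path, in electronic energy at B3LYP-D3(BJ)/def2-SVP in the gas phase.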